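An amidine with a methyl group on its central carbon meets an aldehyde that carries an isopropyl group, and the product is an amino alcohol joined to a carbon-carbon double bond: `[H]/[N:4]=[C:5](/N)[CH3:8].CC(C)[CH:9]=[O:3]>>CC(C)[CH:9]([OH:3])[NH:4][C:5](N)=[CH2:8]`. Two bonds form, C9-N4 and O3-H8, and one bond breaks, C8-H8. In the calculation at the reactant end of the path the two partners lie side by side in one complex.

Atom by atom, the IAO charge, at B3LYP-D3(BJ)/def2-SVP, in e at the reactant end of the path, then at the transition state, then at the product end: C9 0.28, 0.22, 0.19; O3 -0.40, -0.56, -0.55; H8 0.17, 0.26, 0.33; C8 -0.43, -0.47, -0.44; C5 0.29, 0.32, 0.21; N4 -0.54, -0.48, -0.41.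

O3 is the oxygen of the aldehyde group, double-bonded to C9 in the drawing and the oxygen of the hydroxyl group in the product; among the named atoms O3 has become more negative by 0.16 e on the way to the transition state, more than any other. Signs left aside, there is more charge on the named atoms at the transition state than at the reactant end of the path or at the product end.

The Wiberg bond orders (IAO basis, at B3LYP-D3(BJ)/def2-SVP) of the bonds that change, again at the reactant end of the path, the transition state and the product end: C9-N4 0.01, 0.63, 0.98; O3-H8 0.01, 0.37, 0.85; C8-H8 0.93, 0.49, 0.01; C9-O3 1.90, 1.29, 0.96; C8-C5 1.00, 1.27, 1.76; C5-N4 1.77, 1.25, 1.04.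

C9-N4 joins the aldehyde carbon to the imine nitrogen of the amidine, and O3-H8 joins the aldehyde oxygen to a hydrogen that starts on the methyl group. The reacting atoms form a ring of six atoms at the transition state, and there at the transition state C9-N4, which forms, has gone through 64% of its change in bond order, the most among the bonds that form or break, and O3-H8, which forms, through 43%, the least. The synchronicity at the transition state is 0.88: it is counted only over the bonds that form or break (C9-N4, O3-H8 and C8-H8), not over those that only change their order, and 1 would mean that all of them have gone through the same share of their change in bond order.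

Reactant end of the path, transition state, product end: in that order, the sum of the Wiberg orders of the changing bonds that end at one atom: O3 (O3-H8 and C9-O3): 1.91, 1.66, 1.81, the transition state's the lowest of the three.

For the aldehyde and the amidine to pass through this ring, the calculation finds a 30.6 kcal/mol barrier in electronic energy above the separated molecules at ωB97M-V/def2-TZVP//B3LYP-D3(BJ)/def2-SVP in the gas phase.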